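`[H]/N=C(\C[CH:1](C)C)[C:4](=O)[OH:6]`

The bonds to be made and broken run among C1, H1, C4 and O6 in `[H]/N=C(\C[CH:1](C)C)[C:4](=O)[OH:6]>>[H]/N=C1\C[C:1](C)(C)[C:4]1=O.[OH2:6]`. A class here gathers steps in which the same bonds change; in this step a carbon-carbon bond forms, a hydrogen-oxygen bond forms, a carbon-hydrogen bond breaks and a carbon-oxygen bond breaks; its fellow members are steps that start from one molecule, from two public data sets, recomputed here. The sorting looks at the changing bonds and at which of them share an atom, at nothing beyond in the molecule; the members hold up to 10 non-hydrogen atoms.

The reactant is an open-chain carboxylic acid. Its carboxyl carbon, C4, bears a doubly bonded oxygen and the hydroxyl oxygen O6, and it is joined to an imine carbon whose nitrogen carries one hydrogen. That imine carbon also bears a methylene group, which is joined to C1, a tertiary carbon with two methyl groups and the hydrogen H1. C1-C4 forms, linking the branched carbon to the carboxyl carbon. C1-H1 breaks and C4-O6 breaks, while O6-H1 forms. At the saddle point the reacting atoms C1, H1, O6 and C4 form a ring of four atoms. The organic product, `[H]/N=C1\C[C:1](C)(C)[C:4]1=O`, holds a new four-membered carbon ring. C1 now bears C4 in place of H1, and C4, now a ketone carbon, bears C1 in place of O6. The second product is water, `[OH2:6]`, in which O6 holds its own hydrogen and the former H1.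

Barriers from the minimum at the reactant end of the path, in electronic energy, in the gas phase, on geometries optimised at B3LYP-D3(BJ)/def2-SVP. 91.3 kcal/mol at M06-2X/def2-TZVP, 89.6 kcal/mol at ωB97M-V/def2-TZVP: this step's barrier moves by -1.7 kcal/mol between the two. Among the 37 steps of its class computed alike the median move is -2.6 kcal/mol; between -3.6 kcal/mol and -1.1 kcal/mol lie eight of ten: this step lies inside that span. In eight of ten or more of these steps the class's median, added to the barrier at M06-2X/def2-TZVP, gave the barrier at ωB97M-V/def2-TZVP to within 1.5 kcal/mol: on a next step of the class computed alike allow for that much. With nothing added this step's barriers at M06-2X/def2-TZVP and at ωB97M-V/def2-TZVP lie 1.7 kcal/mol apart; once the median is added the distance is 0.9 kcal/mol (the sum: 88.7 kcal/mol): within the allowance. The 37 steps counted include this step.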